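`C=[CH:7][N:1](C)[C:3](=O)[NH2:5]`

Which bonds have to be made and broken? Look for N5-C7, N1-C7, C3-N5 and N1-C3 in this reaction: `C=[CH:7][N:1](C)[C:3](=O)[NH2:5]>>C[N:1]=[C:3]=O.C=[CH:7][NH2:5]`. A carbon-nitrogen bond forms, two carbon-nitrogen bonds break and a carbon-nitrogen single bond becomes a double bond: this step and the other members of its class, steps that start from one molecule, taken from a public data set and computed anew, share this pattern of bonds. The sorting looks at the changing bonds and at which of them share an atom, at nothing beyond in the molecule; the members hold up to 10 non-hydrogen atoms.

What is the reactant? It is a urea. C3 is the carbonyl carbon, with a double bond to oxygen and single bonds to N1 and N5. N5 is an amino nitrogen carrying two hydrogens. N1 carries no hydrogen: its three partners are C3, a methyl group and C7. C7 is the inner carbon of a vinyl group, with one hydrogen and a double bond to a methylene end.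

What has to happen to this one molecule? N5-C7 forms, a new bond between the amino nitrogen and the vinyl group. N1-C7 breaks, and C3-N5 breaks. N1-C3 rises to a double bond. And at the saddle point? There the reacting atoms N1, C3, N5 and C7 form a ring of four atoms.

What do you have at the end? Two molecules: methyl isocyanate, in which N1 bears the methyl group and C3 has double bonds to N1 and to oxygen; and vinylamine, in which C7 bears N5 with its two hydrogens.

The two barriers are taken from the minimum at the reactant end of the path; one level serves throughout, B3LYP-D3(BJ)/def2-SVP, for geometries and harmonic frequencies too; free energies are for an ideal gas at 1 atm, 298.15 K; in this class one molecule passes through the saddle point. Three terms lead from the electronic barrier to the free energy of activation: zero-point energy, thermal enthalpy, and minus the temperature times the entropy, each as a change. In free energy the barrier of this step reads 67.8 kcal/mol, in electronic energy 69.6 kcal/mol: they differ by the correction, -1.8 kcal/mol. 156 steps counted for the class: a median correction of -1.9 kcal/mol, four in five between -3.6 kcal/mol and -0.6 kcal/mol; this step's correction lies inside that range. A margin of 1.7 kcal/mol around the electronic barrier less 1.9 kcal/mol took in at least four in five of these steps: keep it for a further step. The rule's answer for this step is 67.7 kcal/mol, the calculated barrier 67.8 kcal/mol; they part by 0.1 kcal/mol: inside the margin.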